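In `C[c:8]1[n:7][n:5](-c2cccc(OC(F)(F)F)c2)[c:1](=O)[o:2]1>>C[C:8]#[N+:7][N-:5]c1cccc(OC(F)(F)F)c1.O=[C:1]=[O:2]`, a methyl group sits on C8, a phenyl ring sits on N5 and a carbonyl oxygen sits on C1. The phenyl ring bears a trifluoromethoxy group meta to the carbon bonded to N5. As drawn, from left to right, this step is a loss of carbon dioxide from a 1,3,4-oxadiazol-2(3H)-one to a nitrile imine.

What is the molecule on the left? The reactant `C[c:8]1[n:7][n:5](-c2cccc(OC(F)(F)F)c2)[c:1](=O)[o:2]1` is one neutral molecule, and its heterocycle has five ring atoms: two carbons, two nitrogens and one oxygen. Within that ring, C8 is joined to N7 and O2, C1 is joined to N5 and O2, and N7 is joined to N5.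

What stands on the right? There are two molecules. The first, `C[C:8]#[N+:7][N-:5]c1cccc(OC(F)(F)F)c1`, is an open chain of the methyl carbon, C8, N7 and N5, with the phenyl ring on N5. N7 carries a formal positive charge, N5 carries a formal negative charge, and C8-N7 is drawn as a triple bond. The second, `O=[C:1]=[O:2]`, is carbon dioxide, with C1 double-bonded to O2 and to the carbonyl oxygen.

Which bonds are gone, and which are new? C8-O2 breaks and N5-C1 breaks; these two cuts open the ring and set C1, O2 and the carbonyl oxygen free as one molecule. No new bond joins two atoms that were apart on the left. C1-O2 rises to a double bond.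

How many neighbours do the atoms at the cuts keep? On the left, C8 and N5 have three neighbours each. On the right, C8 has two, the methyl carbon and N7, and N5 has two, N7 and a phenyl carbon.

The comparison is of electronic energies in the gas phase; a reaction energy is the difference between the separate, relaxed molecules of the two sides; the geometries come from B3LYP-D3(BJ)/def2-SVP and stay the same at both levels. From B3LYP-D3(BJ)/def2-SVP to B3LYP-D3(BJ)/def2-TZVP this step's reaction energy goes from 43.8 kcal/mol to 36.8 kcal/mol: a shift of -7.0 kcal/mol. In this class, with 111 steps counted, the median shift is -7.5 kcal/mol and eight of ten fall between -7.9 kcal/mol and -6.9 kcal/mol; this step is among those counted and lies inside that span. With a further step of this class in hand, the estimate of the reaction energy at B3LYP-D3(BJ)/def2-TZVP is the value at B3LYP-D3(BJ)/def2-SVP less 7.5 kcal/mol; 0.6 kcal/mol is the margin, that span's farthest reach from its median; what the margin covers is the shift's spread among the counted steps, not the error of either level. On this step: 43.8 kcal/mol less 7.5 kcal/mol gives 36.3 kcal/mol; the calculation at B3LYP-D3(BJ)/def2-TZVP has 36.8 kcal/mol; the two values lie 0.5 kcal/mol apart, inside the margin.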